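What did the forecaster have in hand? It had the two drawn structures, the ring compound `C/N=[C:7]1/CO[CH2:5][O:1]1` and the open-chain product `C/N=[CH:7]/CO[CH:5]=[O:1]`, along with the list of bonds that change. It had no energy, no optimised geometry and no bond order from any calculation.

What can be read off the drawings alone? The reactant is a ring of five atoms. C7 carries the exocyclic double bond to nitrogen and is joined to the ring oxygen O1. C5 sits between O1 and the other ring oxygen and bears H5. In the product the ring is open. C7-H5 forms, C5-H5 breaks, C7-O1 breaks, and C5-O1 rises to a double bond. The reacting atoms H5, C5, O1 and C7 form a ring of four atoms at the transition state.

How did the forecaster argue toward a barrier? The forecaster reasoned that so tight a reacting ring would force a sharply bent bridge for the migrating hydrogen, and it thought that this arrangement would be costly in itself. It expected H5 to leave C5 with hydride character. The forecaster argued that the two oxygens next to C5 would stabilise the positive charge developing there. It also reasoned that the nitrogen lone pair could feed electron density toward C7 as the bond to O1 stretched, and mistakenly took this to mean that O1 would not have to carry much charge; such donation eases positive charge on C7, not negative charge on O1. On balance the forecaster expected a barrier beyond what room temperature could supply, yet one that these two effects should bring down from the worst case.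

How did it picture the saddle point? The forecaster pictured the hydrogen roughly midway between the two carbons. It expected the carbon-oxygen bond to be considerably stretched but not severed, since it thought that the hydride transfer would need the positive charge on C5 to build as O1 departs. Its overall guess for the position of the transition state was central.

Where does the hydrogen stand in the optimised saddle point? On the side it leaves, the geometry shows a C5-H5 distance of 1.11 Å at the reactant end of the path and a C5-H5 distance of 1.23 Å at the transition state. On the receiving side the structure has a C7-H5 distance of 1.83 Å. The forecast of 1.40 Å for C7-H5 was 0.43 Å too short.

What of the ring bond to oxygen? The path begins with a C7-O1 distance of 1.37 Å at the reactant end of the path, and the saddle point has a C7-O1 distance of 2.42 Å at the transition state. For this distance, the forecast of 1.90 Å for C7-O1 was 0.52 Å too short.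

How far along is each bond? A convention comes in at this point: charges are IAO charges and bond orders are Wiberg bond orders in the IAO basis, at B3LYP-D3(BJ)/def2-SVP. By that measure, C7-O1 stands at 86% of its change in bond order at the transition state, while C5-H5 stands at 25% of its change in bond order. For the new bond, C7-H5 stands at 16% of its change in bond order. Over the set, the three forming and breaking bonds have made 42% of their change in bond order on average. On the position of the saddle point along the path: the blind forecast that the transition state would be central holds: this is a central transition state.

How high is the climb? The energies need their convention as well: barriers are counted from the minimum at the reactant end of the path; unless something else is named they are given in electronic energy, in the gas phase, at ωB97M-V/def2-TZVP//B3LYP-D3(BJ)/def2-SVP. The calculation finds a barrier in electronic energy above the minimum at the reactant end of the path at ωB97M-V/def2-TZVP//B3LYP-D3(BJ)/def2-SVP in the gas phase that comes to 75.7 kcal/mol. Against that value, the blind forecast of 45.0 kcal/mol for the barrier in electronic energy above the minimum at the reactant end of the path at ωB97M-V/def2-TZVP//B3LYP-D3(BJ)/def2-SVP in the gas phase was 30.7 kcal/mol too low.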